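`C[N:8]1[C:3](=[O:7])[C:5](=O)[C:2](Cl)=[C:4]1C1CCCC1>>C/[N:8]=[C:4](\C1CCCC1)[C:2](Cl)=[C:5]=O.[C-:3]#[O+:7]`

`C[N:8]1[C:3](=[O:7])[C:5](=O)[C:2](Cl)=[C:4]1c1c(F)c(F)c(F)c(F)c1F>>C/[N:8]=[C:4](\c1c(F)c(F)c(F)c(F)c1F)[C:2](Cl)=[C:5]=O.[C-:3]#[O+:7]`

As drawn, from left to right, either reaction is a loss of carbon monoxide from a pyrrole-2,3-dione to an imidoylketene.

The two structures differ in one group, the one on C4: a saturated five-membered carbocycle in the cyclopentyl member, and a benzene ring carrying five fluorine atoms in the pentafluorophenyl member, attached through its one carbon without fluorine. The rest of the drawing is shared. Each reactant has a five-membered ring that runs N8, C3, C5, C2, C4 and back to N8. N8 carries a methyl group, C3 is a carbonyl carbon with O7, C5 is a second carbonyl carbon next to it, and C2 carries chlorine and is double-bonded to C4.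

In both reactions N8-C3 and C3-C5 break, and no new bond forms between atoms that were apart. C3 and O7 leave the ring as carbon monoxide, with C3-O7 rising to a triple bond. N8-C4 rises to a double bond. C5-C2 rises to a double bond. C2-C4 drops to a single bond.

The changed group sits next to a breaking bond: C4 is a direct neighbour of N8, one end of N8-C3, and neither breaking bond touches C4 itself. The open-chain product keeps the methyl group on N8, the chlorine on C2 and the changed group on C4, with the imine unit of N8 and C4 joined through C2 to the ketene unit ending in C5 and its oxygen. Carbon monoxide is the second product.

No structure is optimised anew for the other kind of energy: geometries and harmonic frequencies are those of B3LYP-D3(BJ)/def2-SVP; the level B3LYP-D3(BJ)/def2-SVP and the gas phase apply to every barrier here; no lower barrier is named where the two lie within 1.0 kcal/mol; the two barriers have the same kind of zero: the reactant at its lowest located minimum; the free energies are for 298.15 K, each molecule taken as an ideal gas at 1 atm.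

In electronic energy one finds a barrier of 52.7 kcal/mol for the cyclopentyl member and of 48.2 kcal/mol for the pentafluorophenyl member: the two lie 4.5 kcal/mol apart, and the pentafluorophenyl member has the lower barrier.

In free energy the barrier is 47.9 kcal/mol for the cyclopentyl member and 43.1 kcal/mol for the pentafluorophenyl member; the pentafluorophenyl member's is the lower by 4.8 kcal/mol.

Going from electronic energy to free energy, the barrier of the cyclopentyl member moves by -4.8 kcal/mol, that of the pentafluorophenyl member by -5.1 kcal/mol; the pentafluorophenyl member's barrier less the cyclopentyl member's makes a gap of -4.5 kcal/mol before the change and of -4.8 kcal/mol after, a move of 0.3 kcal/mol.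

With 252 pairs of 158 reactions of this class counted, barriers move by 4.8 kcal/mol in the median, gaps by 0.3 kcal/mol, each taken without its sign; in eight of ten pairs the gap moves by 0.7 kcal/mol at most; taken over the 186 pairs whose gap is called in electronic energy: the same order in free energy in 180, the other order in none, too close to call in 6; this pair is among those counted.

As for a further pair of this class, what the gap is in electronic energy serves as the estimate in free energy, and eight of ten stay within 0.7 kcal/mol of that; a barrier by itself moves by 4.8 kcal/mol in the median, at least twice as far as a gap (0.3 kcal/mol); what is counted is what the change of the kind of energy does to a pair's gap, not the error of the harmonic treatment.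

This pair's own move of the gap, 0.3 kcal/mol, lies within the 0.7 kcal/mol that covers eight cases of ten; and the order stands: the lower barrier is the pentafluorophenyl member's in electronic energy and in free energy.

How often such an estimate holds was counted on some computed cases of the class; for further cases it may hold less often.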